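`Br[c:3]1[cH:6][cH:5]o[cH:4]1.C[C:8](c1ncco1)=[S:9]`

Before I trust a barrier, I look at what sits where. In the furan partner the bromine stands on C3, right next to C4, one of the two ring carbons that take a new bond. C4 and C5 both touch the ring oxygen, and C5 carries only its hydrogen. On the other partner, C8 carries a methyl group and an oxazole ring, and S9 is bound to C8 alone. The reaction as drawn is `Br[c:3]1[cH:6][cH:5]o[cH:4]1.C[C:8](c1ncco1)=[S:9]>>C[C@@:8]1(c2ncco2)[C@@H:4]2O[C@@H:5]([CH:6]=[C:3]2Br)[S:9]1`. As drawn, from left to right, this step is a hetero-Diels-Alder reaction of a diene with a thiocarbonyl compound. Two bonds form, C4-C8 and C5-S9. C3-C4, C5-C6 and C8-S9 drop to single bonds, and C3-C6 rises to a double bond, with the bromine still on C3.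

How high is the climb to this saddle point? And when someone quotes "the barrier", which number do they mean? Unless something else is named, an energy here is an electronic energy at ωB97M-V/def2-TZVP on geometries from B3LYP-D3(BJ)/def2-SVP in the gas phase and a barrier is counted from the separated molecules. The path computed for this step runs through the exo saddle point, though the endo one is lower in energy. Bare electronic energy is where the count starts, and the calculation gives a 10.3 kcal/mol barrier in electronic energy above the separated molecules at ωB97M-V/def2-TZVP//B3LYP-D3(BJ)/def2-SVP in the gas phase. Next comes an 11.4 kcal/mol barrier in electronic energy with zero-point energy above the separated molecules at ωB97M-V/def2-TZVP//B3LYP-D3(BJ)/def2-SVP in the gas phase. Enthalpy is the following stop, with a 10.9 kcal/mol barrier in enthalpy above the separated molecules at ωB97M-V/def2-TZVP//B3LYP-D3(BJ)/def2-SVP in the gas phase. Going from electronic energy to enthalpy at B3LYP-D3(BJ)/def2-SVP in the gas phase moves the barrier, counted from the separated molecules, by 0.6 kcal/mol: the two values count as about the same.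

Here one saddle point carries several numbers. The harmonic treatment brings a 25.2 kcal/mol barrier in free energy (harmonic, 1 atm) above the separated molecules at ωB97M-V/def2-TZVP//B3LYP-D3(BJ)/def2-SVP in the gas phase. Going from electronic energy to free energy (harmonic, 1 atm) at B3LYP-D3(BJ)/def2-SVP in the gas phase raises the barrier, counted from the separated molecules, by 14.9 kcal/mol. Handling the low modes after Grimme brings a 25.9 kcal/mol barrier in free energy (low modes after Grimme, 1 atm) above the separated molecules at ωB97M-V/def2-TZVP//B3LYP-D3(BJ)/def2-SVP in the gas phase.

One choice remains. The standard state of a free energy is the reference concentration at which every molecule is counted, and for dissolved molecules that reference is a set number of moles per litre. With the low modes after Grimme, that reference brings a 24.0 kcal/mol barrier in free energy (low modes after Grimme, 1 M) above the separated molecules at ωB97M-V/def2-TZVP//B3LYP-D3(BJ)/def2-SVP in the gas phase. With the harmonic treatment, the same reference brings a 23.3 kcal/mol barrier in free energy (harmonic, 1 M) above the separated molecules at ωB97M-V/def2-TZVP//B3LYP-D3(BJ)/def2-SVP in the gas phase.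

Where does the step lead once the saddle point is passed? The step has a reaction energy that comes to -6.2 kcal/mol in electronic energy between the minima at the two ends of the path at ωB97M-V/def2-TZVP//B3LYP-D3(BJ)/def2-SVP in the gas phase. The path has a reaction energy that comes to 1.4 kcal/mol in electronic energy between the minima at the two ends of the path at B3LYP-D3(BJ)/def2-SVP in the gas phase.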